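What sits on the reacting atoms? The reaction as drawn is `CC[N:1]=[N+:6]=[N-:7].Clc1ccc([C:8]#[CH:3])cc1>>CC[n:1]1[n:6][n:7][cH:3][c:8]1-c1ccc(Cl)cc1`. N1 carries the ethyl group, C8 carries the chlorophenyl ring, and C3 carries one hydrogen. N6 stands between N1 and N7, and neither N6 nor N7 carries a substituent. As drawn, from left to right, this step is a 1,3-dipolar cycloaddition of an azide to an alkyne. Which bonds must form? N1-C8 forms and N7-C3 forms, so the product holds a ring of five atoms. The ethyl group and the chlorophenyl ring end up on neighbouring ring atoms.

What could be foreseen from the structures alone? The forecaster reasoned that neither partner was strongly activated and that the addition would need heating. The forecaster judged that the aryl group beside the ethyl-bearing nitrogen would add a small extra cost. The forecaster argued that two new sigma bonds and the new ring would release a great deal of energy.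

Before any number can be weighed, its convention has to be fixed: unless something else is named, barriers are counted from the separated molecules and given in electronic energy, in the gas phase, at ωB97M-V/def2-TZVP//B3LYP-D3(BJ)/def2-SVP. How high, then, is the saddle point? The calculation arrives at an 18.3 kcal/mol barrier at ωB97M-V/def2-TZVP//B3LYP-D3(BJ)/def2-SVP in the gas phase, in electronic energy, above the separated molecules. The blind forecast of 26.0 kcal/mol for the barrier in electronic energy above the separated molecules at ωB97M-V/def2-TZVP//B3LYP-D3(BJ)/def2-SVP in the gas phase proved 7.7 kcal/mol too high.

Is that the only barrier worth quoting? Zero-point energy brings an 18.9 kcal/mol barrier at ωB97M-V/def2-TZVP//B3LYP-D3(BJ)/def2-SVP in the gas phase, in electronic energy with zero-point energy, above the separated molecules. Enthalpy comes to an 18.5 kcal/mol barrier at ωB97M-V/def2-TZVP//B3LYP-D3(BJ)/def2-SVP in the gas phase, in enthalpy, above the separated molecules.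

The free energy of activation is the free-energy difference between the saddle point and the starting state, the quantity that enters a rate expression. For this step the value is a 30.6 kcal/mol barrier at ωB97M-V/def2-TZVP//B3LYP-D3(BJ)/def2-SVP in the gas phase, in free energy (harmonic, 1 atm), above the separated molecules. What does the treatment of the low modes do? The answer is a 31.8 kcal/mol barrier at ωB97M-V/def2-TZVP//B3LYP-D3(BJ)/def2-SVP in the gas phase, in free energy (low modes after Grimme, 1 atm), above the separated molecules. Does the standard state matter? The corresponding value is a 29.9 kcal/mol barrier at ωB97M-V/def2-TZVP//B3LYP-D3(BJ)/def2-SVP in the gas phase, in free energy (low modes after Grimme, 1 M), above the separated molecules.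

Counted from what, though? The two partners also form a complex at the reactant end of the path, and that minimum is a starting point of its own. From there the calculation has a 23.0 kcal/mol barrier at ωB97M-V/def2-TZVP//B3LYP-D3(BJ)/def2-SVP in the gas phase, in electronic energy, above the complex of the two partners. The same zero yields a 24.5 kcal/mol barrier at ωB97M-V/def2-TZVP//B3LYP-D3(BJ)/def2-SVP in the gas phase, in free energy (low modes after Grimme, 1 atm), above the complex of the two partners. The same question can be put to the level that supplied the geometry. Counted from the complex of the two partners the barrier in electronic energy at B3LYP-D3(BJ)/def2-SVP in the gas phase is 6.5 kcal/mol higher than counted from the separated molecules. One caution: in a basis of this size each partner borrows the other's basis functions once the two are close, which lowers the complex and the transition state by a few kcal/mol against the separated molecules (basis-set superposition).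

Where does the step lead? The path ends with a reaction energy of -69.7 kcal/mol at ωB97M-V/def2-TZVP//B3LYP-D3(BJ)/def2-SVP in the gas phase, in electronic energy, between the minima at the two ends of the path. The geometry level has a reaction energy of -67.2 kcal/mol at B3LYP-D3(BJ)/def2-SVP in the gas phase, in electronic energy, between the minima at the two ends of the path. The separated species show a reaction energy of -74.3 kcal/mol at ωB97M-V/def2-TZVP//B3LYP-D3(BJ)/def2-SVP in the gas phase, in electronic energy, between the separate, relaxed molecules of the two sides. The blind forecast of -55.0 kcal/mol for the reaction energy in electronic energy between the separate, relaxed molecules of the two sides at ωB97M-V/def2-TZVP//B3LYP-D3(BJ)/def2-SVP in the gas phase proved 19.3 kcal/mol too high.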